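`N[C:1](N)([C-:4]=[NH2+:9])[C:5](=O)O`

Look at C1 in `N[C:1](N)([C-:4]=[NH2+:9])[C:5](=O)O`: two amino groups sit on it, the carboxylic acid group is attached through its carbon, C5, and the fourth bond goes to C4. C5 carries a carbonyl oxygen and a hydroxyl oxygen. C4 carries no hydrogen and has a formal negative charge. It is double-bonded to N9, which has two hydrogens and a formal positive charge, and the molecule as a whole is neutral. The product of the step is `N[C:1](N)=[C:4]([C:5](=O)O)[NH2:9]`.

This step is classed by the bonds that change in it: a carbon-carbon bond forms, a carbon-carbon bond breaks, a carbon-carbon single bond becomes a double bond and a carbon-nitrogen double bond becomes a single bond; the other members are steps that start from one molecule, taken from a public data set and computed anew, that share this pattern. Membership goes by the changing bonds and by which of them share an atom, not by what else the molecule bears; the largest member has 9 non-hydrogen atoms.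

The carbon-carbon bond that breaks and the one that forms both belong to C5, the carbon of the carboxylic acid group. C5-C1 breaks and C5-C4 forms. C1 and C4 are neighbours, so the acid group changes its seat by one carbon. C4-C1 rises to a double bond, and C4-N9 drops to a single bond. In the product C1 bears its two amino groups and the new double bond, while C4 bears that double bond, the acid group and N9 as a neutral amino group, and both formal charges are gone from the drawing. At the saddle point C1, C4 and C5 form a three-membered ring, and N9 lies outside it.

One level throughout, B3LYP-D3(BJ)/def2-SVP, geometries and harmonic frequencies included; 298.15 K, an ideal gas at 1 atm; in this class one molecule passes through the saddle point; each barrier is taken from the minimum at the reactant end of the path. The Gibbs free energy of activation is the electronic barrier plus the changes in zero-point energy and thermal enthalpy, plus the entropy term, which is minus the temperature times the change in entropy. The electronic barrier of this step, 17.1 kcal/mol, becomes 16.3 kcal/mol in free energy: the correction amounts to -0.8 kcal/mol. In the 114 steps counted for this class the median correction is -1.3 kcal/mol, four in five from -2.2 kcal/mol to -0.5 kcal/mol; this step's correction lies inside that range. A margin of 0.9 kcal/mol around the electronic barrier less 1.3 kcal/mol took in at least four in five of these steps: keep it for a further step. Here: 15.8 kcal/mol with the median correction, 16.3 kcal/mol by the calculation: 0.5 kcal/mol apart, inside the margin.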